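`C=[C:4]=[C:6](C)[C:1](=O)[CH2:5]O`

Three features of the drawn structure sit at the reacting atoms. C5 is a methylene carbon that bears a hydroxyl group, and it is bonded to the carbonyl carbon C1. C1 is bonded in turn to C6, which carries a methyl group. C6 is double-bonded to C4, the central carbon of an allene, and the far end of that allene is an unsubstituted methylene. The step as drawn is `C=[C:4]=[C:6](C)[C:1](=O)[CH2:5]O>>C=[C:4]([C:6](C)=[C:1]=O)[CH2:5]O`. Read from left to right, the hydroxymethyl group leaves the carbonyl carbon and arrives at the central allene carbon. C5-C4 forms and C5-C1 breaks. C1-C6 rises to a double bond, and C6-C4 drops to a single bond. The oxygen stays on C1, so C1 becomes the central carbon of a ketene, with the methyl-bearing C6 at its other side. C4 keeps its double bond to the methylene and now carries the hydroxymethyl group. One sigma bond is thus exchanged for another at the same carbon, and the reacting atoms C5, C1, C6 and C4 form a ring of four atoms at the transition state.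

The forecaster reasoned that one migrating carbon in both bonds should mean a single continuous rearrangement through one saddle, with no intermediate. The forecaster thought that C5 would have to span a three-atom gap, and that such a shift would be intrinsically costly. It judged a passage with retention at C5 to be electronically disfavoured, and it expected a passage with inversion to be geometrically hard across the nearly linear allene unit. Neither the hydroxyl group nor the methyl group was thought to lower that cost much. The forecaster pictured a loose, biradical-like transition state in which C5 would essentially detach before it could reattach. C5-C1 cleavage should therefore come first, and C5-C4 formation should lag. The forecaster assumed that exchanging a ketone for a ketene would be uphill. It concluded that the transition state should lie past the midpoint of the path, which would make it late.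

The calculation allows each of these points to be followed along one path, from the reactant end to the product end. The quantities to follow are the energy and the two bonds at C5. Throughout, unless something else is named, an energy here is an electronic energy at B3LYP-D3(BJ)/def2-SVP in the gas phase, and a barrier is counted from the minimum at the reactant end of the path. Bond orders are Wiberg bond orders in the IAO basis.

The place to start is the pair of distances at C5, the carbon shared by both bonds. 4% into the stretch of the path in which the bonds change, the electronic energy at B3LYP-D3(BJ)/def2-SVP in the gas phase stands at 31.5 kcal/mol above the minimum at the reactant end of the path; C5-C4 is 2.46 Å long (bond order 0.01), C5-C1 is 1.72 Å long (0.86).

The next thing to locate is the summit of the energy along this stretch. Where does it come? The transition state comes at 44% of the stretch of the path in which the bonds change. That saddle point carries a 71.2 kcal/mol barrier in electronic energy above the minimum at the reactant end of the path at B3LYP-D3(BJ)/def2-SVP in the gas phase. Beside it stands a 76.3 kcal/mol barrier in electronic energy above the minimum at the reactant end of the path at ωB97M-V/def2-TZVP//B3LYP-D3(BJ)/def2-SVP in the gas phase. For the height of that summit, the blind forecast of 52.0 kcal/mol for the barrier in electronic energy above the minimum at the reactant end of the path at B3LYP-D3(BJ)/def2-SVP in the gas phase lies 19.2 kcal/mol under the calculated value. The blind forecast that the transition state would be late does not hold: judged by how far the bond changes have come, the transition state is central.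

Do the two bonds at C5 change in one movement, or one after the other? C5-C1 reaches half of its change at 38% of the stretch of the path in which the bonds change. C5-C4 reaches half of its change at 52% of that stretch. As to the sequence, the blind forecast that C5-C1 would change before C5-C4 along the path has the numbers leaning in its favour: they put C5-C1 ahead, though not by enough on every measure for a firm call. The forecast that the path would run in one stage holds: along the path the bonds change in one stage.

What remains to look at is the same pair of distances on the far side of the saddle. 76% into the stretch of the path in which the bonds change, the electronic energy at B3LYP-D3(BJ)/def2-SVP in the gas phase stands at 47.4 kcal/mol above the minimum at the reactant end of the path; C5-C4 is 1.95 Å long (bond order 0.78), C5-C1 is 2.41 Å long (0.06). At 76% of that stretch the path is not yet at its end: the energy there lies 52.1 kcal/mol above the minimum at the product end of the path. The calculation finds a reaction energy in electronic energy between the minima at the two ends of the path at B3LYP-D3(BJ)/def2-SVP in the gas phase that comes to -4.7 kcal/mol. The forecaster's guess that the step would be uphill does not hold at this level.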